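In `[H]/N=[C:3](\[N:2]=[C:9](N)N)[CH2:4]C>>C[CH2:4][C:9](N)(N)[N:2]=[C:3]=N`, C4-C9 forms and C4-C3 breaks. In this step a carbon-carbon bond forms, a carbon-carbon bond breaks, a carbon-nitrogen single bond becomes a double bond and a carbon-nitrogen double bond becomes a single bond; the steps of its class, steps that start from one molecule, taken from two public data sets and computed anew, all share this pattern of bonds between the same elements. In the steps of one class the same bonds change and the same ones share an atom; the members have at most 10 non-hydrogen atoms.

What does the starting molecule hold? It is an open chain with no ring and no formal charge. C3 carries a double bond to a nitrogen that bears one hydrogen, and a single bond to N2. Its third neighbour is C4, the methylene carbon of an ethyl group, and C4 carries the methyl group of that ethyl. N2 is joined by a double bond to C9, and C9 bears two amino groups.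

Where does the ethyl group end up? It passes from C3 to C9, across N2. At the saddle point the reacting atoms C3, N2, C9 and C4 form a ring of four atoms.

What is new in the product? It is again an open chain. C3-N2 rises to a double bond and C9-N2 drops to a single bond. C9 now has four single bonds, to the ethyl group, the two amino groups and N2. C3 stands between two double bonds to nitrogen and has no carbon attached.

One level throughout, B3LYP-D3(BJ)/def2-SVP, gas phase, geometries and harmonic frequencies included; in this class one molecule passes through the saddle point; each barrier is taken from the minimum at the reactant end of the path. The energy that vibrations keep at absolute zero, the zero-point energy, differs between starting point and saddle point: that difference is added to the electronic barrier. This step's barrier goes from 85.2 kcal/mol in electronic energy to 81.1 kcal/mol with zero-point energy: by -4.1 kcal/mol. Among 139 steps of this class the correction runs from -3.7 kcal/mol to -1.7 kcal/mol in four cases of five, with -2.6 kcal/mol as its median; the step told here lies under that range. A margin of 1.1 kcal/mol around the electronic barrier less 2.6 kcal/mol took in at least four in five of these steps: keep it for a further step. For this step the median correction gives 82.6 kcal/mol, the computed barrier 81.1 kcal/mol: a gap of 1.5 kcal/mol, outside the margin.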